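`Cl[C:8]#[N+:4][O-:3].CCO[C:5]1=[CH:1]C(=O)CCC1`

Nothing about this step is taken on trust; each claim has to wait for its number. The ring in which the bonds change has five atoms: C8, N4 and O3 from one molecule, C5 and C1 from the other. The first molecule is `Cl[C:8]#[N+:4][O-:3]`, a chain in which C8 carries chlorine and is triply bonded to N4, with N4 formally positive and O3 formally negative. The second is `CCO[C:5]1=[CH:1]C(=O)CCC1`, a six-membered ring holding a ketone group and the double bond C1-C5, where C5 carries the ethoxy group and C1 a hydrogen. The product is `CCO[C@:5]12CCCC(=O)[C@H:1]1[C:8](Cl)=[N:4][O:3]2`.

What must happen can be read from the drawings. C8-C1 forms. O3-C5 forms. C8-N4 drops to a double bond, and C1-C5 drops to a single bond. A new five-membered ring is thereby fused onto the six-membered one.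

The drawings leave several things open. Where do the atoms stand at the reactant end of the path, and what has the energy done by then? How high is the top, and where on the path does it lie? Do the two new bonds change together or one after the other? Where do they stand at the product end?

Two conventions have to be fixed, or the numbers mean nothing. On energies: unless something else is named, an energy here is an electronic energy at B3LYP-D3(BJ)/def2-SVP in the gas phase, and a barrier is counted from the complex of the two partners. On bonding: the bond orders are of Wiberg's kind, in the IAO basis.

Now the reactant end. The things to look at are the two gaps across which the partners face each other, from C8 to C1 and from O3 to C5. In the computed path, 1% into the stretch of the path in which the bonds change, the electronic energy at B3LYP-D3(BJ)/def2-SVP in the gas phase stands at 5.6 kcal/mol above the complex of the two partners; C8-C1 is 2.56 Å long (bond order 0.06), O3-C5 is 2.71 Å long (0.04).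

Next, the top of the path. A sceptic wants its height from two methods. The geometry's own method yields a barrier of 8.9 kcal/mol in electronic energy above the complex of the two partners at B3LYP-D3(BJ)/def2-SVP in the gas phase. A single-point energy on the same structures returns a barrier of 12.0 kcal/mol in electronic energy above the complex of the two partners at ωB97M-V/def2-TZVP//B3LYP-D3(BJ)/def2-SVP in the gas phase. As for its place, the transition state comes at 21% of the stretch of the path in which the bonds change.

What is the sequence of the two closures? The calculation finds that along the path O3-C5 lags behind C8-C1. The position of each change can be pinned down as well: C8-C1 reaches half of its change at 37% of the stretch of the path in which the bonds change, and O3-C5 reaches half of its change at 62% of that stretch.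

One question is left, and it concerns the product end. There the same two contacts are to be inspected again, along with the energy. At that end, 99% into the stretch of the path in which the bonds change, the electronic energy at B3LYP-D3(BJ)/def2-SVP in the gas phase stands at 37.0 kcal/mol below the complex of the two partners; C8-C1 is 1.53 Å long (bond order 0.96), O3-C5 is 1.58 Å long (0.80).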